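In the nitrone `CC(C)(C)/[CH:3]=[N+:6](/C)[O-:7]`, C3 carries a tert-butyl group and one hydrogen, and it is joined by a double bond to N6, which carries a methyl group and O7. The formal charges lie on this pair: plus on N6, minus on O7. In the alkyne `FC(F)(F)[C:1]#[CH:4]`, C1 carries a trifluoromethyl group and C4 one hydrogen, and these two carbons share a triple bond. The reaction as drawn is `CC(C)(C)/[CH:3]=[N+:6](/C)[O-:7].FC(F)(F)[C:1]#[CH:4]>>CC(C)(C)[C@H:3]1[N:6](C)[O:7][CH:4]=[C:1]1C(F)(F)F`. As drawn, from left to right, this step is a 1,3-dipolar cycloaddition of a nitrone to an alkyne. The ends of the nitrone's three-atom unit are C3 and O7, with N6 between them; the alkyne offers C1 and C4 as its two reacting ends. Two bonds form: C3-C1 joins the carbon bearing the tert-butyl group to the carbon bearing the trifluoromethyl group, and O7-C4 joins the oxygen to the carbon bearing the hydrogen. C3-N6 drops to a single bond. C1-C4 drops from a triple to a double bond. N6-O7 is drawn as a single bond on both sides of the arrow. At the saddle point the reacting atoms C3, N6, O7, C4 and C1 form a ring of five atoms. The product holds a new five-membered ring with a double bond between C1 and C4; C3 is now a stereocentre bearing hydrogen, the tert-butyl group, N6 and C1, and N6 and O7 are formally neutral. On geometries from B3LYP-D3(BJ)/def2-SVP throughout: electronic energies in the gas phase, with barriers from the separated molecules. 13.6 kcal/mol at B3LYP/def2-SVP, 4.7 kcal/mol at B3LYP-D3(BJ)/def2-SVP: this step's barrier moves by -8.9 kcal/mol between the two. Eight of ten of the 194 steps of its class computed alike show a move between -9.1 kcal/mol and -6.1 kcal/mol, with a median of -7.7 kcal/mol: this step lies inside that span. In eight of ten or more of these steps the class's median, added to the barrier at B3LYP/def2-SVP, gave the barrier at B3LYP-D3(BJ)/def2-SVP to within 1.6 kcal/mol: on a next step of the class computed alike allow for that much. On this step itself 13.6 kcal/mol with the median added gives 5.9 kcal/mol, 1.2 kcal/mol from the 4.7 kcal/mol at B3LYP-D3(BJ)/def2-SVP: within that allowance.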